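Student: When this acid meets this carbodiimide, what happens to the bonds, and in what sequence?

Tutor: Start with the drawing and read the groups around the reacting atoms: `CN=[C:4]=[N:5]Cc1ccccc1.[O:1]=[CH:8][OH:9]>>C/N=[C:4](/[NH:5]Cc1ccccc1)[O:1][CH:8]=[O:9]`. On the left, C4 is the central carbon of the carbodiimide. It has a double bond to N5 and a double bond to the other nitrogen, which bears a methyl group, while N5 bears the benzyl group. In the acid, C8 carries one hydrogen, a double bond to O1 and a single bond to O9, and O9 holds H9. On the right, C4 carries O1, N5 and the nitrogen with the methyl group. N5 now bears the former H9 beside the benzyl group, and O1 links C4 to C8.

The step drawn here, read from left to right, is an addition of a carboxylic acid to a carbodiimide over a ring of six, giving the O-acylisourea.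

Compare the two sides and the changes can be named. N5-H9 forms, C4-O1 forms and O9-H9 breaks. In the drawing, N5-C4 drops to a single bond, O1-C8 drops to a single bond and C8-O9 rises to a double bond.

Now we can walk the path from the reactant end. Energies are given in electronic energy at B3LYP-D3(BJ)/def2-SVP in the gas phase and a barrier is counted from the complex of the two partners, unless something else is named. The bond orders are of Wiberg's kind, in the IAO basis and the charges are IAO charges.

Where does the transition state lie? The transition state is reached at 40% of the stretch of the path in which the bonds change. The atoms to watch there are H9, between O9 and N5, and the pair C4 and O1: the point at 40% of the stretch of the path in which the bonds change has an electronic energy at B3LYP-D3(BJ)/def2-SVP in the gas phase of 14.3 kcal/mol above the complex of the two partners, with 1.13 Å for N5-H9 (bond order 0.60), 2.14 Å for C4-O1 (0.21), 1.41 Å for O9-H9 (0.27). For this saddle point, the calculation gives a barrier that comes to 14.3 kcal/mol in electronic energy above the complex of the two partners at B3LYP-D3(BJ)/def2-SVP in the gas phase. Right beside it stands a barrier that comes to 15.8 kcal/mol in electronic energy above the complex of the two partners at ωB97M-V/def2-TZVP//B3LYP-D3(BJ)/def2-SVP in the gas phase.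

Which of the two new bonds has come further at the transition state? At the transition state, N5-H9 is further along than C4-O1. How much of the total change in bond order has happened by then? The three forming and breaking bonds have made 51% of their change in bond order at the transition state, on average: by that measure (under 40% early, over 60% late) it is central; where it lies on the way, in per cent of the stretch, is another measure.

Do the bonds change all at once, or one after the other? Along the path O9-H9 changes before C4-O1. And what of the two bonds to H9? Along the path O9-H9 and N5-H9 change together. Along the path the bonds change in one stage.

Look again at C4-O1, N5-H9 and O9-H9 on the far side of the saddle point: the point at 99% of the stretch of the path in which the bonds change has an electronic energy at B3LYP-D3(BJ)/def2-SVP in the gas phase of 0.1 kcal/mol above the complex of the two partners, with 1.02 Å for N5-H9 (bond order 0.83), 1.48 Å for C4-O1 (0.83), 1.78 Å for O9-H9 (0.07).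

In the calculation, the path goes on beyond the point at 99% of that stretch: the energy there is still 5.2 kcal/mol above the minimum at the product end of the path. The computed balance for the step is a reaction energy that comes to -5.1 kcal/mol in electronic energy between the minima at the two ends of the path at B3LYP-D3(BJ)/def2-SVP in the gas phase.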